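How high is the climb that carries this open chain into a ring?

The step as drawn runs `N#CC[N+:7]([CH-:6][CH:3]=[CH2:4])=[CH2:9]>>N#CC[N:7]1[CH:6]=[CH:3][CH2:4][CH2:9]1`.

The step drawn here, read from left to right, is a 1,5-electrocyclisation of a C-vinyl azomethine ylide.

What does the drawing hold on the left? Five atoms make an open chain, in the order C9, N7, C6, C3, C4. N7 bears the formal positive charge and C6 the formal negative charge. C9 is a methylene end, double-bonded to N7, and C4 is a methylene end, double-bonded to C3. N7 also carries a methylene that bears the cyano group, and no bond of that group changes as drawn.

What has to happen to the bonds? On the right the formal charges are gone, and the product holds a five-membered ring with one nitrogen. The new bond is C9-C4, and no bond breaks. In the drawing, N7-C9 drops to a single bond, C3-C4 drops to a single bond, and C6-C3 rises to a double bond.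

How close are the two end carbons at the saddle point? The optimised structure has C9-C4 at 2.49 Å at the transition state, against C9-C4 at 1.54 Å at the product end of the path.

How far has the new bond come in electronic terms? Here charges are IAO charges and bond orders are Wiberg bond orders in the IAO basis, at B3LYP-D3(BJ)/def2-SVP. At this point C9-C4 has made 31% of its change in bond order at the transition state, with a C9-C4 bond order of 0.44. Along the chain, the same structure has a C6-C3 bond order of 1.49, an N7-C9 bond order of 1.27 and a C3-C4 bond order of 1.47.

Do the two end carbons change in charge on the way there? The methylene end on nitrogen carries a charge of -0.33 e on C9 at the reactant end of the path, and then a charge of -0.27 e on C9 at the transition state. Its partner carries a charge of -0.34 e on C4 at the reactant end of the path, and then a charge of -0.33 e on C4 at the transition state.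

Where between the two ends of the reaction does this saddle point lie? The transition state is early.

Does the path pause anywhere on its way to the ring? The path has a single stage.

Now the energy, and the opening question. For this, what follows is electronic energy at ωB97M-V/def2-TZVP on geometries from B3LYP-D3(BJ)/def2-SVP in the gas phase wherever nothing else is named, with each barrier counted from the reactant at its lowest located minimum. In the calculation, the barrier in electronic energy above the reactant at its lowest located minimum in the gas phase, always with the saddle point and the minima on both sides as optimised at B3LYP-D3(BJ)/def2-SVP, comes to 10.2 kcal/mol at B3LYP-D3(BJ)/def2-SVP, 8.8 kcal/mol at B3LYP-D3(BJ)/6-31G(d), 9.4 kcal/mol at M06-2X/6-311+G(d,p), 10.2 kcal/mol at M06-2X/def2-TZVP and 8.8 kcal/mol at ωB97M-V/def2-TZVP.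

Does a surrounding continuum alter the climb? Going from the gas phase to the SMD (solvation model based on density) continuum model of acetonitrile at B3LYP-D3(BJ)/def2-SVP, in electronic energy, moves the barrier, counted from the reactant at its lowest located minimum, by 0.2 kcal/mol, which counts as about the same. Likewise, going from the gas phase to the SMD (solvation model based on density) continuum model of toluene at B3LYP-D3(BJ)/def2-SVP, in electronic energy, moves the barrier, counted from the reactant at its lowest located minimum, by 0.2 kcal/mol, which counts as about the same.

Where does the step end? The closing of the ring comes with a reaction energy of -49.0 kcal/mol in electronic energy between the separate, relaxed molecules of the two sides at ωB97M-V/def2-TZVP//B3LYP-D3(BJ)/def2-SVP in the gas phase.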